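In `C[C:4]#[N+:5][CH-:3]/[C:1](C)=[C:9](/c1cc(F)cc(F)c1)[CH3:10]>>C/[CH:4]=[N:5]/[CH:3]=[C:1](/C)[C:9](c1cc(F)cc(F)c1)=[CH2:10]`, C10 is a methyl carbon on C9, and C9 also carries a difluorophenyl group, with both fluorine atoms meta to the ring carbon bonded to C9. C4, the other reacting carbon, carries a methyl group of its own and is triply bonded to N5.

The step drawn here, read from left to right, is a [1,6] shift of hydrogen from a methyl group, cis to the dipole on the far carbon of the vinyl group, to the nitrile carbon of a C-vinyl nitrile ylide, giving a 2-azatriene.

The molecule on the left, `C[C:4]#[N+:5][CH-:3]/[C:1](C)=[C:9](\[CH3:10])c1cc(F)cc(F)c1`, carries two formal charges: plus on N5 and minus on C3. C3 bears one hydrogen and is bonded to C1, which bears a methyl group and is doubly bonded to C9. The molecule on the right, `[CH2:10]=[C:9](/[C:1](C)=[CH:3]\[N:5]=[CH:4]\C)c1cc(F)cc(F)c1`, has no formal charge on any atom. Counted along the chain from the methyl carbon, the atoms run C10, C9, C1, C3, N5, C4, which makes C4 the sixth atom. The one new bond on the product side is H10-C4, and the one bond that is gone is H10-C10: H10 passes from C10 to C4. C10 ends as a methylene end with two hydrogens, and C4 bears its methyl group, the former H10 and a double bond to N5, where the left side has a triple bond. C10-C9 rises to a double bond, C9-C1 drops to a single bond, and C1-C3 rises to a double bond.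

The comparison is of electronic energies in the gas phase; each reaction energy is taken between the reactant and the product, each at its lowest located minimum; both levels are run on one set of geometries, from B3LYP-D3(BJ)/def2-SVP. At B3LYP-D3(BJ)/def2-SVP this step's reaction energy is -21.5 kcal/mol; at ωB97M-V/def2-TZVP it is -27.0 kcal/mol; that is a shift of -5.5 kcal/mol. Within the class, over 166 counted steps, shifts run from -5.5 kcal/mol to -2.6 kcal/mol in eight cases of ten, with a median of -4.0 kcal/mol; this step, one of those counted, lies at the lower end of that span. Given a further step of the class, take 4.0 kcal/mol off its reaction energy at B3LYP-D3(BJ)/def2-SVP to estimate the one at ωB97M-V/def2-TZVP; 1.5 kcal/mol is the margin, as far as that span reaches from the median; the margin tells how well the one level can stand in for the other in this class, not how accurate either is. Worked on this step, -21.5 kcal/mol less 4.0 kcal/mol makes -25.5 kcal/mol, against -27.0 kcal/mol at ωB97M-V/def2-TZVP; the difference, 1.5 kcal/mol, is inside the margin; taken over unchanged, the value at B3LYP-D3(BJ)/def2-SVP would lie 5.5 kcal/mol from the one at ωB97M-V/def2-TZVP.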